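Student: How close can one get to the transition state of this fragmentation from the drawings alone, and how far off was the attempt we have?

Let us begin with what the forecaster had in hand. It saw the reactant `C[C:4]#[C:7][CH2:1][N:6]1C[CH2:2]1`, the two products `C=C=CC` and `C1=NC1`, and the list of bonds that change. It saw no energy, no length and no bond order from any calculation.

The drawings themselves say this. The nitrogen N6 of a three-membered ring is joined through the methylene carbon C1 to an alkyne, C7 and C4, and C4 bears a methyl group. The ring carbon C2 carries the hydrogen H2. In the step C2-H2 breaks, C4-H2 forms and C1-N6 breaks. The reacting atoms make up a ring of six atoms at the transition state.

Now the reasoning toward the barrier. The forecaster thought that the methyl group on C4 would do little to hamper the arrival of the hydrogen. The forecaster reasoned that a hydrogen on a three-membered ring should be held firmly, and that the new double bond inside that small ring should be costly to build. It reasoned that the lone pair on nitrogen would help the cleavage of the link to the chain. From this balance it expected a barrier somewhat above that of an open-chain amine of the same type.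

Then the geometry. The forecaster pictured the hydrogen as roughly midway in its transfer. It expected H2 to stand a little closer to its origin C2 than to its destination C4. The forecaster judged that a balanced process of this sort should have its saddle point in the middle of the path.

Next, what the calculation gives for the geometry. The saddle point shows lengths of 1.27 Å for C4-H2 and 1.49 Å for C2-H2 and 2.00 Å for C1-N6 at the transition state. On the two bonds to hydrogen, C4-H2 at the transition state, 1.27 Å, is shorter than C2-H2, 1.49 Å. So the guess that H2 would stand a little closer to C2 than to C4 does not hold. The motion across the saddle point belongs to a single imaginary frequency of 747i cm-1.

To ask how far each bond has changed we need a convention: bond orders are Wiberg bond orders in the IAO basis and charges are IAO charges, at B3LYP-D3(BJ)/def2-SVP. By that count, on average the three forming and breaking bonds stand at 60% of their change in bond order at the transition state. The calculation also gives a synchronicity of 0.97 at the transition state.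

For the energies a convention is needed as well: unless something else is named, an energy here is an electronic energy at ωB97M-V/def2-TZVP on geometries from B3LYP-D3(BJ)/def2-SVP in the gas phase, and a barrier is counted from the minimum at the reactant end of the path. The calculation gives a 59.6 kcal/mol barrier in electronic energy above the minimum at the reactant end of the path at ωB97M-V/def2-TZVP//B3LYP-D3(BJ)/def2-SVP in the gas phase. Across the whole step it gives a reaction energy of 24.6 kcal/mol in electronic energy between the minima at the two ends of the path at ωB97M-V/def2-TZVP//B3LYP-D3(BJ)/def2-SVP in the gas phase.

Now the guesses, one at a time. On the height of the climb, the blind forecast of 38.0 kcal/mol for the barrier in electronic energy above the minimum at the reactant end of the path at ωB97M-V/def2-TZVP//B3LYP-D3(BJ)/def2-SVP in the gas phase came out 21.6 kcal/mol too low. On the bond to the receiving carbon, the blind forecast of 1.45 Å for C4-H2 at the transition state came out 0.18 Å too long. On the bond to the ring carbon, the forecast of 1.35 Å for C2-H2 came out 0.14 Å too short, which counts as a hit. On the place of the saddle point along the path, the blind forecast that the transition state would be central does not hold: the saddle point is late.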